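Bonds to sort out in `Clc1ccc(-c2cccc[n:8]2)cc1.[CH2:3]1[O:9][O:4]1>>Clc1ccc(-c2cccc[n+:8]2[O-:9])cc1.[CH2:3]=[O:4]`: N8-O9 has to form, O9-O4 and O9-C3 have to break.

As drawn, from left to right, this step is an oxidation of a pyridine at nitrogen to its N-oxide by a dioxirane.

The nitrogen partner `Clc1ccc(-c2cccc[n:8]2)cc1` is two six-membered rings joined by one carbon-carbon bond: a pyridine ring and a benzene ring with a chlorine on the carbon para to that link. N8 is the ring nitrogen, with two ring carbons as neighbours, no hydrogen and no formal charge. One of those neighbours bears a hydrogen; the other is the carbon that carries the chlorophenyl ring, which puts that ring directly beside the reacting nitrogen. The oxidant `[CH2:3]1[O:9][O:4]1` is the parent dioxirane, a three-membered ring of C3, O9 and O4. C3 bears two hydrogens beyond its two oxygens, and each oxygen has two ring bonds: one to C3, one to the other oxygen. O9-O4 is the peroxide link. The two oxygens are equivalent as drawn; the labels make O9 the atom that ends on N8.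

New in `[O-:9][n+:8]1ccccc1-c1ccc(Cl)cc1` is the N8-O9 bond: N8 now carries a formal plus charge, and O9 carries a formal minus charge with N8 as its one neighbour. The other product, `[CH2:3]=[O:4]`, is formaldehyde: the three-membered ring is gone, O4-C3 rises to a double bond, and O4 has C3 as its one neighbour.

Both barriers count from the separated molecules, at B3LYP-D3(BJ)/def2-SVP, with geometries and harmonic frequencies of that level, as ideal gases at 298.15 K and 1 atm each; in this class two molecules meet at the saddle point. From electronic to Gibbs free energy a barrier adds three changes: zero-point energy, thermal enthalpy, and entropy times minus the temperature. This step's barrier is 9.3 kcal/mol in electronic energy and 21.2 kcal/mol in free energy: a correction of +11.9 kcal/mol. The entropy term alone comes to +11.9 kcal/mol: at the saddle point two molecules move as one unit, and free motion has turned into vibration. A median correction of +11.9 kcal/mol comes from 33 counted steps of the class; the range +9.9 kcal/mol to +12.5 kcal/mol covers four of five; the step told here lies inside that range. With only the electronic barrier of a further step in hand: add 11.9 kcal/mol, keep 2.0 kcal/mol as margin; at least four of five counted steps lay inside. Here: 9.3 kcal/mol plus 11.9 kcal/mol makes 21.2 kcal/mol, against 21.2 kcal/mol computed: 0.0 kcal/mol apart, inside the margin.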